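Let us begin with what the forecaster had in front of it: the two structures, the bonds that change, the level, the medium and what was asked. No energy, no distance and no charge from the calculation reached it. So let us draw what it saw. The reaction on the board is `C[N-:4][N+:2]#[C:5]C(F)(F)F.COC(=O)[C:1](OC(C)=O)=[CH2:7]>>COC(=O)[C@:1]1(OC(C)=O)[C:5](C(F)(F)F)=[N:2][N:4](C)[CH2:7]1`. The step drawn here, read from left to right, is a 1,3-dipolar cycloaddition of a nitrile imine to an alkene. Partner A is `C[N-:4][N+:2]#[C:5]C(F)(F)F`, which bears N2, N4 and C5, and partner B is `[CH2:7]=[C:1](OC(C)=O)C(=O)OC`, which bears C1 and C7.

Now we read the drawing slowly. In partner A the chain runs from N4, which carries a methyl group, through N2 to C5, which carries the trifluoromethyl group. In partner B, C1 carries an ester group and an acetoxy group, and C7 is a methylene end joined to C1 by the double bond. Two bonds form, C5-C1 and N4-C7, and the ring that closes in the product holds five atoms: C1, C5, N2, N4 and C7. C1-C7 drops to a single bond. C5-N2 is drawn triple on the left and double on the right.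

What would someone make of this with no computer at hand? The forecaster expected N4-C7 to be the shorter contact at the transition state, since that bond reaches the open methylene end. The forecaster reasoned that C5-C1 should stay long, because C1 already carries two groups and the trifluoromethyl carbon would have to come close to them. It guessed a distance for each of the two. The forecaster argued that a reactive dipole meeting an alkene with both a donor and an acceptor should combine readily. It guessed a figure for the barrier from the complex of the two partners. The forecaster judged the step strongly exothermic, and it reasoned that the transition state should be early, with both new bonds still long.

Now we turn to the computed saddle point and take the new bonds one at a time. On the carbon side of the ring, the optimised structure has C5-C1 measuring 2.38 Å at the transition state. The forecast of 2.45 Å for C5-C1 was 0.07 Å too long, which counts as a hit. Moving across to the nitrogen side, we find N4-C7 measuring 2.27 Å. The forecast of 2.15 Å for N4-C7 was 0.12 Å too short, which counts as a hit. Let us write the finished ring beside these two distances: the calculation has C5-C1 measuring 1.52 Å at the product end of the path and N4-C7 measuring 1.46 Å.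

Next comes the height of the saddle point, and for that we fix our convention on the board. Unless the sentence names something else, read every energy as electronic energy at ωB97X-D/def2-TZVP on geometries from B3LYP-D3(BJ)/def2-SVP in the gas phase and every barrier as measured from the complex of the two partners. The calculation gives a 12.3 kcal/mol barrier at ωB97X-D/def2-TZVP//B3LYP-D3(BJ)/def2-SVP in the gas phase, in electronic energy, above the complex of the two partners. The blind forecast of 13.0 kcal/mol for the barrier in electronic energy above the complex of the two partners at ωB97X-D/def2-TZVP//B3LYP-D3(BJ)/def2-SVP in the gas phase was 0.7 kcal/mol too high, which counts as a hit. Running the path on to its end, the step comes to a -60.7 kcal/mol reaction energy at ωB97X-D/def2-TZVP//B3LYP-D3(BJ)/def2-SVP in the gas phase, in electronic energy, between the minima at the two ends of the path.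

That leaves the question of where along the path the saddle point stands. By bond order is meant the Wiberg bond order in the IAO basis, by charge the IAO charge, at B3LYP-D3(BJ)/def2-SVP. Among the bonds already present in the partners, the structure shows C5-N2 with a bond order of 2.02 at the transition state, C1-C7 with a bond order of 1.57 and N4-N2 with a bond order of 1.53. The new bonds show C5-C1 with a bond order of 0.21 and N4-C7 with a bond order of 0.27. Across the gap between the partners, partner A has given up 0.06 e of charge at the transition state, and partner B has taken up 0.06 e of charge at the transition state. Along the path the bonds change in one stage, with a synchronicity of 0.89 at the transition state. Counting over the whole journey from partners to ring, C5-C1 has made 22% of its change in bond order at the transition state, and N4-C7 has made 27% of its change in bond order. The two forming bonds have made 25% of their change in bond order on average. The blind forecast that the transition state would be early holds: this is an early transition state.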